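The starting material `[CH2:6]1[O:7][CH2:3][O:5]1` is a ring of four atoms in which carbon and oxygen alternate. Each carbon, C3 and C6, is a methylene group and sits between the two ring oxygens O5 and O7. Nothing else hangs on the ring, so the two carbons look alike as drawn, and the two oxygens do as well. The products are two molecules of `C=O`. To get there, C6-O7 breaks and C3-O5 breaks. The two ring bonds that stay, C6-O5 and C3-O7, each rise to a double bond. With labels the whole change is `[O:7]1[CH2:6][O:5][CH2:3]1>>[O:5]=[CH2:6].[O:7]=[CH2:3]`.

What would one expect from the drawing alone? The forecaster reasoned that cutting both ring bonds in one synchronous motion should be electronically disfavoured. It reasoned that the molecule would therefore stretch one bond and keep the other almost intact at the top of the climb. The forecaster thought the two bonds equivalent, so it expected the choice of leader to be arbitrary, and it guessed that C3-O5 would go before C6-O7. The second bond was expected to give way in a separate phase behind the single barrier, so the path should have two stages. The forecaster judged that the leading bond would be roughly midway at the top with the other trailing, which it expected to give a central transition state overall. For the height, the forecaster argued that a robust carbon-oxygen single bond has to be cleaved, and it expected only part of that cost to be paid back by ring opening and by the carbonyl groups beginning to form.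

Now the path itself, from the ring toward the two fragments. Two conventions are needed: unless something else is named, an energy here is an electronic energy at B3LYP-D3(BJ)/def2-SVP in the gas phase, and a barrier is counted from the minimum at the reactant end of the path. Also, by bond order is meant the Wiberg bond order in the IAO basis, by charge the IAO charge.

The place to look at the reactant end is the pair of bonds that must go. 1% into the stretch of the path in which the bonds change, the electronic energy at B3LYP-D3(BJ)/def2-SVP in the gas phase stands at 9.5 kcal/mol above the minimum at the reactant end of the path; C6-O7 is 1.51 Å long (bond order 0.90), C3-O5 is 1.51 Å long (0.90).

From here the thing to watch is whether one of the two numbers pulls away from its partner on the way over the top. On the sequence, the blind forecast that C3-O5 would change before C6-O7 along the path does not hold: along the path C3-O5 and C6-O7 change together. As for the shape of the path, the forecast that the path would run in two stages does not hold: along the path the bonds change in one stage.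

How high is the top? For the ring opening the calculation finds a barrier of 41.8 kcal/mol in electronic energy above the minimum at the reactant end of the path at B3LYP-D3(BJ)/def2-SVP in the gas phase. A single-point energy on the same geometries yields a barrier of 42.8 kcal/mol in electronic energy above the minimum at the reactant end of the path at ωB97M-V/def2-TZVP//B3LYP-D3(BJ)/def2-SVP in the gas phase. Set against the first of these, the blind forecast of 48.0 kcal/mol for the barrier in electronic energy above the minimum at the reactant end of the path at B3LYP-D3(BJ)/def2-SVP in the gas phase lies 6.2 kcal/mol over the calculated value.

Where on the path does that top sit? The blind forecast that the transition state would be central holds: judged by how far the bond changes have come, the transition state is central.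

What remains is the far end, where the question is what is left between the two fragments. 100% into the stretch of the path in which the bonds change, the electronic energy at B3LYP-D3(BJ)/def2-SVP in the gas phase stands at 11.6 kcal/mol above the minimum at the reactant end of the path; C6-O7 is 2.30 Å long (bond order 0.06), C3-O5 is 2.30 Å long (0.06).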